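A: In `CC(C)[C@@H]1[C@@H](C)[C@@H:9]2[CH:1]=[N:4][C@H:3]1[N:5]=[N:8]2>>CC(C)[C@@H]1[C@@H](C)[CH:9]=[CH:1][N:4]=[CH:3]1.[N:8]#[N:5]` the bonds to account for are C9-N8 and N5-C3: both break, and no bond forms between atoms that were apart.

B: What becomes of the atoms they held?

A: N5 and N8 leave as dinitrogen, and N8-N5 rises to a triple bond. In the ring that remains, C9-C1 rises to a double bond, C3-N4 rises to a double bond and N4-C1 drops to a single bond.

B: And the carbons outside those changes?

A: The bridge of two carbons stays in place: the isopropyl carbon is joined to C3 and the methyl carbon to C9. The product is a six-membered ring made of that bridge with C9, C1, N4 and C3.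

A: As drawn, from left to right, this step is a retro-Diels-Alder loss of dinitrogen from the bridged adduct of an azine and an alkene or allene.

B: Where were the structures optimised?

A: The saddle point and the minima on both sides were optimised at B3LYP-D3(BJ)/def2-SVP, in the gas phase. Every other level here is a single point on those structures.

B: Two things are open, then. How high is the barrier at that level, and how far does the number differ at the others?

A: Energies are given in electronic energy at B3LYP-D3(BJ)/def2-SVP in the gas phase and a barrier is counted from the reactant at its lowest located minimum, unless something else is named. For this step the calculation has an 8.2 kcal/mol barrier above the reactant at its lowest located minimum, in electronic energy at B3LYP-D3(BJ)/def2-SVP in the gas phase.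

B: And at B3LYP/def2-SVP?

A: There the step shows an 8.5 kcal/mol barrier above the reactant at its lowest located minimum, in electronic energy at B3LYP/def2-SVP//B3LYP-D3(BJ)/def2-SVP in the gas phase.

B: What does the dispersion term do to the barrier?

A: At B3LYP-D3(BJ)/def2-SVP, in electronic energy, the D3(BJ) dispersion term moves the barrier, counted from the reactant at its lowest located minimum, by 0.3 kcal/mol: the two values count as about the same.

B: And the remaining single point?

A: That single point arrives at a 12.5 kcal/mol barrier above the reactant at its lowest located minimum, in electronic energy at ωB97X-D/6-311+G(d,p)//B3LYP-D3(BJ)/def2-SVP in the gas phase.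

B: How large is the shift against the level of the geometry?

A: With B3LYP-D3(BJ)/def2-SVP as the reference, ωB97X-D/6-311+G(d,p)//B3LYP-D3(BJ)/def2-SVP gives a barrier, counted from the reactant at its lowest located minimum, that is 4.3 kcal/mol higher, in electronic energy in the gas phase.

B: What about the energy of the whole step, level by level?

A: Taking the levels in the same order, the calculation has a reaction energy of -28.9 kcal/mol between the separate, relaxed molecules of the two sides, in electronic energy at B3LYP-D3(BJ)/def2-SVP in the gas phase. Next comes a reaction energy of -33.7 kcal/mol between the separate, relaxed molecules of the two sides, in electronic energy at B3LYP/def2-SVP//B3LYP-D3(BJ)/def2-SVP in the gas phase. The remaining level gives a reaction energy of -30.6 kcal/mol between the separate, relaxed molecules of the two sides, in electronic energy at ωB97X-D/6-311+G(d,p)//B3LYP-D3(BJ)/def2-SVP in the gas phase.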